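The first thought comes from one look at the two structures: `COC(=O)c1ccc([C@H:5]([CH:6]=[CH2:8])[S:2][C:9]#[N:1])cc1>>COC(=O)c1ccc(/[CH:5]=[CH:6]\[CH2:8][N:1]=[C:9]=[S:2])cc1`. As drawn, from left to right, this step is a [3,3]-sigmatropic rearrangement of an allylic cyanate or thiocyanate to an isocyanate or isothiocyanate. The forecaster pictured one cyclic movement of six atoms, with no intermediate along the way.

On the left, C5 carries the aryl ring, the alkene arm of C6 and C8, and S2. S2 is joined to C9, and C9 is triple-bonded to N1. The ring bears the ester group in the para position. On the right, N1 stands on C8, and C5 and C6 share the double bond. As drawn, the N1-C8 bond forms and the S2-C5 bond breaks. C5-C6 rises to a double bond, C6-C8 drops to a single bond, C9-S2 rises to a double bond and N1-C9 drops to a double bond.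

The forecaster reasoned that the aryl ring on C5 would ease the departure of sulfur. It reasoned that the ester group would temper that help somewhat. The forecaster judged the barrier with this benzylic help in mind. The forecaster pictured S2-C5 stretched well beyond a normal single bond at the transition state. The forecaster expected N1-C8 to be a long contact at that point, with the new double bond partly formed. The forecaster concluded that the transition state would be central once bond stretching and bond making were counted together.

Now the energy of the climb. Barriers are counted from the reactant at its lowest located minimum; unless something else is named they are given in electronic energy, in the gas phase, at ωB97M-V/def2-TZVP//B3LYP-D3(BJ)/def2-SVP. The calculation gives a barrier in electronic energy above the reactant at its lowest located minimum at ωB97M-V/def2-TZVP//B3LYP-D3(BJ)/def2-SVP in the gas phase that comes to 25.7 kcal/mol. The blind forecast of 25.0 kcal/mol for the barrier in electronic energy above the reactant at its lowest located minimum at ωB97M-V/def2-TZVP//B3LYP-D3(BJ)/def2-SVP in the gas phase came out 0.7 kcal/mol too low, which counts as a hit. For the step as a whole there stands a reaction energy in electronic energy between the separate, relaxed molecules of the two sides at ωB97M-V/def2-TZVP//B3LYP-D3(BJ)/def2-SVP in the gas phase that comes to -6.6 kcal/mol.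

Next comes the bond that breaks. The optimised reactant has an S2-C5 distance of 1.90 Å at the reactant end of the path. Then comes an S2-C5 distance of 2.68 Å at the transition state. The forecast of 2.55 Å for S2-C5 came out 0.13 Å too short, which counts as a hit.

Now the bond that forms. The product structure has an N1-C8 distance of 1.44 Å at the product end of the path. The structure at the top of the climb has an N1-C8 distance of 2.25 Å at the transition state. The forecast of 2.25 Å for N1-C8 came out exactly right, which counts as a hit.

What do the bonds and atoms look like at that point? The bond orders are of Wiberg's kind, in the IAO basis and the charges are IAO charges, at B3LYP-D3(BJ)/def2-SVP. The structure holds N1-C8 with a bond order of 0.25 at the transition state and S2-C5 with a bond order of 0.27. Around them, the sulfur and nitrogen end of the chain has C9-S2 with a bond order of 1.50 and N1-C9 with a bond order of 2.43. Along the carbon arm stand C5-C6 with a bond order of 1.43 and C6-C8 with a bond order of 1.50.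

Sulfur carries 0.22 e on S2 at the reactant end of the path, then -0.02 e on S2 at the transition state. The nitrogen atom carries -0.23 e on N1 at the reactant end of the path, then -0.31 e on N1 at the transition state. The benzylic carbon carries -0.15 e on C5 at the reactant end of the path, then -0.05 e on C5 at the transition state.

How far have the two drawn bonds come? N1-C8 has made 25% of its change in bond order. In the same structure, S2-C5 has made 70% of its change in bond order. On average the two forming and breaking bonds stand at 47% of their change in bond order. The pair comes with a synchronicity of 0.53 at the transition state. At the transition state, N1-C8 is less advanced than S2-C5, and along the path N1-C8 lags behind S2-C5. Along the path the bonds change in one stage. The blind forecast that the transition state would be central holds: the transition state is central.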